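`C/[C:4]([CH3:6])=[CH:7]/[CH:2]=[N:9]/c1ccc(Br)cc1`

In this imine the reacting atoms carry few groups. N9 bears a bromophenyl ring and is double-bonded to C2, which has one hydrogen and is joined to C7. C7 is double-bonded to C4, and C4 carries two methyl groups. One of these methyl groups has the carbon C6, which holds the hydrogen H6 that moves. The step as drawn is `C/[C:4]([CH3:6])=[CH:7]/[CH:2]=[N:9]/c1ccc(Br)cc1>>C[C:4](=[CH2:6])/[CH:7]=[CH:2]\[NH:9]c1ccc(Br)cc1`.

As drawn, from left to right, this step is a [1,5] sigmatropic shift of hydrogen from a methyl group, cis to the imine carbon and facing the lone pair of nitrogen, to the nitrogen of a 1-azadiene, giving a dienamine.

H6-C6 breaks and H6-N9 forms. In the same step C6-C4 rises to a double bond, C7-C2 rises to a double bond, C4-C7 drops to a single bond and C2-N9 drops to a single bond. C6, C4, C7, C2 and N9 make up the chain along which all of this happens.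

From the structures alone one would expect a single transition state and no intermediate, so the path should run in one stage. The forecaster reasoned that the carbon-hydrogen bond would loosen exactly as the nitrogen-hydrogen bond tightened, and that neither change would run ahead of the other. It expected both terminal atoms to share the hydrogen at the transition state, and that state should sit centrally between reactant and product. The forecaster reasoned that the barrier would be demanding, since the hydrogen would have to bridge two termini held apart by the chain.

For the numbers along the path, the setting, unless another is named: electronic energy, B3LYP-D3(BJ)/def2-SVP, the gas phase, with a barrier measured from the minimum at the reactant end of the path. Charges are IAO charges and bond orders are Wiberg bond orders in the IAO basis. The atoms to watch are H6, C6 and N9. The point at 4% of the stretch of the path in which the bonds change has an electronic energy at B3LYP-D3(BJ)/def2-SVP in the gas phase of 9.6 kcal/mol above the minimum at the reactant end of the path, with 1.93 Å for H6-N9 (bond order 0.05), 1.10 Å for H6-C6 (0.88).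

Where does the transition state lie on this stretch? The transition state comes at 44% of the stretch of the path in which the bonds change. What do H6-N9 and H6-C6 look like there? The point at 44% of the stretch of the path in which the bonds change has an electronic energy at B3LYP-D3(BJ)/def2-SVP in the gas phase of 25.3 kcal/mol above the minimum at the reactant end of the path, with 1.32 Å for H6-N9 (bond order 0.44), 1.40 Å for H6-C6 (0.44). At the transition state, H6-C6 and H6-N9 are about equally far along. H6-N9 reaches half of its change at 44% of the stretch of the path in which the bonds change, and H6-C6 reaches half of its change at 43% of that stretch. As for the sequence of the two, the blind forecast that the two bonds would change together along the path is left without a verdict here. The blind forecast that the transition state would be central holds: judged by how far the bond changes have come at the transition state, 52% on average (under 40% early, over 60% late), the transition state is central; the per cent of the stretch says where it lies on the way, which is another measure.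

How high does that saddle point stand? The calculation gives a barrier of 29.1 kcal/mol in electronic energy above the minimum at the reactant end of the path at ωB97M-V/def2-TZVP//B3LYP-D3(BJ)/def2-SVP in the gas phase. The path's own value is a barrier of 25.3 kcal/mol in electronic energy above the minimum at the reactant end of the path at B3LYP-D3(BJ)/def2-SVP in the gas phase. The blind forecast of 34.0 kcal/mol for the barrier in electronic energy above the minimum at the reactant end of the path at B3LYP-D3(BJ)/def2-SVP in the gas phase proved 8.7 kcal/mol too high. Regarding the overall course, the blind forecast that the path would run in one stage holds: the path has a single stage.

The next look goes to the same two bonds, H6-N9 and H6-C6. The point at 53% of the stretch of the path in which the bonds change has an electronic energy at B3LYP-D3(BJ)/def2-SVP in the gas phase of 22.5 kcal/mol above the minimum at the reactant end of the path, with 1.18 Å for H6-N9 (bond order 0.61), 1.54 Å for H6-C6 (0.27). From the point at 53% of that stretch the energy has 20.7 kcal/mol yet to fall to the minimum at the product end of the path. The step carries a reaction energy of 1.8 kcal/mol in electronic energy between the minima at the two ends of the path at B3LYP-D3(BJ)/def2-SVP in the gas phase.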